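Which bonds are made and which are gone in `C=C[N:4]=[N+:7]=[N-:1].CCC(=O)/[CH:3]=[CH:8]\C>>C=C[N:4]1[N:7]=[N:1][C@H:8](C)[C@@H:3]1C(=O)CC`? N4-C3 and N1-C8 are the two that form, and no bond between labelled atoms is gone outright.

The step drawn here, read from left to right, is a 1,3-dipolar cycloaddition of an azide to an alkene.

What reacts on the left? The azide `C=C[N:4]=[N+:7]=[N-:1]` has a chain of three nitrogens, N4, N7 and N1, drawn with a formal positive charge on N7 and a formal negative charge on N1. A vinyl group stands on N4. The alkene `C/[CH:8]=[CH:3]\C(=O)CC` is a ketone whose double bond, between C3 and C8, lies next to the carbonyl carbon. C3 carries the carbonyl group, which bears an ethyl group on its other side. C8 carries a methyl group. Each of the two alkene carbons has one hydrogen, and the carbonyl group and the methyl group are drawn cis.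

What stands on the right? The product `C=C[N:4]1[N:7]=[N:1][C@H:8](C)[C@@H:3]1C(=O)CC` is a triazoline, one molecule made from the two. Its ring has five atoms, N4, N7, N1, C8 and C3 in that order, and the molecule carries no formal charge.

What becomes of the drawn double bonds? N4-N7 drops to a single bond. C3-C8 drops to a single bond.

How are the ring carbons drawn? C3 and C8 are each drawn as a stereocentre with a fixed configuration.

Each reaction energy is taken between the separate, relaxed molecules of the two sides; the comparison is of electronic energies in the gas phase; one set of geometries, optimised at B3LYP-D3(BJ)/def2-SVP, serves both levels. This step's reaction energy reads -28.9 kcal/mol at B3LYP-D3(BJ)/def2-SVP and -23.4 kcal/mol at B3LYP-D3(BJ)/def2-TZVP: a shift of +5.5 kcal/mol. For this class (636 counted steps), shifts run from +6.1 kcal/mol to +8.1 kcal/mol in eight cases of ten, with a median of +6.8 kcal/mol; among those counted, this step lies under that span. As to a further step of the class, the class's rule gives its reaction energy at B3LYP-D3(BJ)/def2-TZVP as the one at B3LYP-D3(BJ)/def2-SVP plus 6.8 kcal/mol, give or take 1.3 kcal/mol, that span's farthest reach from its median; the margin is on the shift between the two levels alone, not on how accurate either level is. On this step: -28.9 kcal/mol plus 6.8 kcal/mol gives -22.1 kcal/mol; at B3LYP-D3(BJ)/def2-TZVP the calculation gives -23.4 kcal/mol, 1.3 kcal/mol away, inside the margin; since the margin is the span's longer side, a step beyond the end nearer the median can still lie inside it. With the geometries unchanged, a better level, ωB97M-V/def2-TZVP, gives this step a reaction energy of -33.4 kcal/mol.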